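How high is the barrier for this ring to leave its chair? I turn to the drawing.

`[CH2:3]1[CH2:7][C@@H:4]([CH2:1]N2CCN(CC2)c2cc(ccc2)Cl)[CH2:5][CH2:8][C@H:6]1[CH2:2]n1nc2ccccn2c1=O`

I read the ring first. It runs C6-C3-C7-C4-C5-C8 and returns to C6. What happens here is a cyclohexane ring moving out of its chair. I note that C6 and C4 sit across from each other, with C3 and C8 flanking C6, and C7 and C5 flanking C4. Both energies and geometries are those of OrbMol v2 (a neural network potential). I follow the arms next. C2 joins C6 to a ring nitrogen of the fused heterocycle, beside its carbonyl. C1 joins C4 to a piperazine nitrogen. The far nitrogen of that piperazine carries a chlorophenyl ring, with the chlorine at a meta position. The chair is the one in which C2 on C6 is equatorial and C1 on C4 is axial.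

The forecaster worked from the drawing alone and began with the bare ring as a baseline. The forecaster read the start as the cis arrangement, with the heterocycle arm comfortably equatorial and the arylpiperazine arm axial, suffering gauche contacts and crowding from axial hydrogens. Leaving the chair, the forecaster reasoned, cost mainly torsional strain, as neighbouring ring bonds were forced towards eclipsing. The methylene links kept both heavy ends off the ring, and the forecaster saw them free to swing away. In a twist-boat, the forecaster argued, a cis pair across the ring could take roughly pseudo-equatorial positions, so C1 would lose much of its axial penalty and the end would sit lower than in the bare ring. The transition region would get only part of that relief, the forecaster judged, so the barrier would fall by less. Any folding of the arms in the gas phase seemed alike at both ends to the forecaster, with perhaps a slight loss in the end form.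

Now I open the calculation. The potential stands in for ωB97M-V in def2-TZVPD. From the chair the ring passes to a boat-like form. The ring's puckering amplitude is 0.55 Å in the chair, 0.57 Å at the top and 0.70 Å in the boat-like form. Gas-phase electronic energy is meant, counted from the first minimum. I read off an 8.2 kcal/mol barrier on the way out of the chair. The path began from one starting conformer. The guess of 9.8 kcal/mol for the barrier turned out 1.6 kcal/mol too high. I turn to the end point. The end lies 6.4 kcal/mol above the start. The boat-like form pays 1.8 kcal/mol for the reverse step. For end minus start the guess was 4.7 kcal/mol, 1.7 kcal/mol too low. I look back at the start. Whether this chair is the lower of the two was not computed. I look ahead along the path. The other chair lies beyond this step and was not computed.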